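Let us put the chain on the board and go through it slowly. The forecaster thought first of a ring closure across the two ends of a conjugated chain. We can read that chain off the reactant `C[C:7](/[N:9]=[CH:8]\[C:3](N)=[CH2:5])=[N:1]\O`: it runs N1, C7, N9, C8, C3, C5, with three double bonds drawn in alternation. N1 carries the hydroxyl group, C7 a methyl group, C3 the amino group, and C5 is the terminal methylene carbon. In the product `C[C:7]1=[N:9][CH:8]=[C:3](N)[CH2:5][N:1]1O` the ring has six atoms and C5-N1 is the new bond. In the drawn structures C3-C5 drops to a single bond and C3-C8 rises to a double bond. Around the other side C8-N9 drops to a single bond, C7-N9 rises to a double bond, and C7-N1 drops to a single bond.

How high should the climb be? The forecaster reasoned that the chain would have to coil up before the terminal atoms could overlap, and that this cost would come ahead of any bonding gained. It thought the heteroatoms would soften this. The forecaster argued that the amino group on C3 would push electron density toward C5, while the hydroxyl on N1 was thought to keep that nitrogen from being a strong partner. The forecaster concluded that the step would be helped but would still need real activation.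

Where along the path should the saddle point sit? The forecaster mistakenly assumed that the product would give up the extended conjugation with the amino group (which in fact stays conjugated with the ring's double bonds), so it expected only a limited release of energy. The forecaster inferred from this a saddle point midway between the two ends. For the distance between C5 and N1, the forecaster pictured terminal atoms in the usual range for a closing chain of this kind.

Now we turn to the calculation. On the course of the path, the path has a single stage, and the saddle point carries a single imaginary frequency of 347i cm-1. At that point the calculation gives C5-N1 measuring 2.07 Å at the transition state, and the finished ring has C5-N1 measuring 1.45 Å at the product end of the path. One convention before we look inside the bonds: bond orders are Wiberg bond orders in the IAO basis and charges are IAO charges, at B3LYP-D3(BJ)/def2-SVP. The calculation gives C5-N1 with a bond order of 0.41 at the transition state, and C5-N1 has covered 40% of the way to its product bond order. Going round the ring we find C3-C5 with a bond order of 1.37, C3-C8 with a bond order of 1.32 and C8-N9 with a bond order of 1.45. The remaining two are C7-N9 with a bond order of 1.34 and C7-N1 with a bond order of 1.47. For the methylene end the calculation gives a charge of -0.36 e on C5 at the reactant end of the path and a charge of -0.21 e on C5 at the transition state. For the nitrogen end it gives a charge of -0.17 e on N1 at the reactant end of the path and a charge of -0.11 e on N1 at the transition state.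

For the energies we need one more convention: what follows is electronic energy at ωB97M-V/def2-TZVP on geometries from B3LYP-D3(BJ)/def2-SVP in the gas phase wherever nothing else is named, with each barrier counted from the minimum at the reactant end of the path. The calculation gives a barrier of 22.4 kcal/mol in electronic energy above the minimum at the reactant end of the path at ωB97M-V/def2-TZVP//B3LYP-D3(BJ)/def2-SVP in the gas phase. Across the whole step it gives a reaction energy of -16.2 kcal/mol in electronic energy between the minima at the two ends of the path at ωB97M-V/def2-TZVP//B3LYP-D3(BJ)/def2-SVP in the gas phase.

We can now go through the guesses one at a time. On the height of the climb, the blind forecast of 25.0 kcal/mol for the barrier in electronic energy above the minimum at the reactant end of the path at ωB97M-V/def2-TZVP//B3LYP-D3(BJ)/def2-SVP in the gas phase came out 2.6 kcal/mol too high. On the new bond, the blind forecast of 2.10 Å for C5-N1 at the transition state came out 0.03 Å too long, which counts as a hit. On the place of the saddle point along the path, the blind forecast that the transition state would be central does not hold: the saddle point is early.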